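Take the drawing first, and ask what sits on each reacting atom. Here is the methyl member: `C/[N+:9]([CH2-:5])=[CH:8]/[C:3](C)=O.C[CH:6]=[CH2:7]>>C[N:9]1[CH2:5][CH2:7][C@H:6](C)[C@H:8]1[C:3](C)=O`. In `[CH2-:5]/[N+:9](C)=[CH:8]\[C:3](C)=O` the nitrogen N9 carries the bare methylene end C5 on one side and C8 on the other, and C8 bears an acetyl group through C3. In `[CH2:7]=[CH:6]C` the alkene has a bare end, C7, and a substituted end, C6, with a methyl group on it. Which bonds must form? C8-C6 and C5-C7. The product `CC(=O)[C@@H]1[C@@H](C)CCN1C` holds a five-membered ring of four carbons and one nitrogen.

Now make the one change: the alkene becomes `[CH2:7]=[CH:6]CC#N`, the cyanomethyl member. Where does the change sit? On C6, an atom that takes up a new bond, with the cyano group set one methylene away from it.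

What would you guess from these structures alone? The forecaster reasoned that C5 would attack C7 and that whatever made C7 more electrophilic should bring the barrier down. A methyl group was expected to push the alkene orbitals up and slow that attack slightly. A cyano group should pull the empty orbital of the alkene down even across one methylene. The forecaster concluded that the cyanomethyl member would have the lower barrier. It also guessed how wide the gap would be.

The level is ωB97M-V/def2-TZVP//B3LYP-D3(BJ)/def2-SVP in the gas phase, the energies are given in electronic energy and a barrier is counted from the separated molecules, unless something else is named. The blind forecast that the cyanomethyl member would have the lower barrier holds: the barrier in electronic energy above the separated molecules at ωB97M-V/def2-TZVP//B3LYP-D3(BJ)/def2-SVP in the gas phase for the methyl member, 6.7 kcal/mol, is higher than that for the cyanomethyl member, 3.6 kcal/mol. Now the size of the gap: the blind forecast of 1.5 kcal/mol for the gap by which the cyanomethyl member would lie below the other, both barriers taken in electronic energy above the separated molecules at ωB97M-V/def2-TZVP//B3LYP-D3(BJ)/def2-SVP in the gas phase, came out 1.6 kcal/mol too small, which counts as a hit. Read from one member to the other, the barrier in electronic energy above the separated molecules at ωB97M-V/def2-TZVP//B3LYP-D3(BJ)/def2-SVP in the gas phase of the cyanomethyl member lies 3.1 kcal/mol below that of the methyl member.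

What happens inside each transition state? The bond to ask about is C8-C6, which closes on the atom bearing the changed group. Then comes C5-C7, between the two bare ends. Bond orders are Wiberg bond orders in the IAO basis and charges are IAO charges, at B3LYP-D3(BJ)/def2-SVP. How far has each bond come, and what charge sits on the atoms around them? The two members are about the same in the share of its change in bond order that C8-C6 has made, the share of its change in bond order that C5-C7 has made, the charge on C8, the charge on C5 and the charge on C7, all at the transition state. Where on the path does each member stand? The transition state is early in both members. And C6, the atom that carries the change? The charge on C6 at the transition state of the methyl member, -0.12 e, is more positive than that at the transition state of the cyanomethyl member, -0.15 e.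

Where does the step end? The reaction energy in electronic energy between the separate, relaxed molecules of the two sides at ωB97M-V/def2-TZVP//B3LYP-D3(BJ)/def2-SVP in the gas phase for the methyl member, -57.3 kcal/mol, is higher than that for the cyanomethyl member, -59.2 kcal/mol. Finally, set the barriers at the geometry's own level beside those you have seen: the barrier in electronic energy above the separated molecules at B3LYP-D3(BJ)/def2-SVP in the gas phase for the cyanomethyl member, -1.2 kcal/mol, is lower than that for the methyl member, 2.7 kcal/mol.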